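Two bonds are at stake in `COc1ccccc1[C:5](=[CH2:3])[CH2:4][Se@:6](C)=[O:8]>>COc1ccccc1[C:5]([CH2:3][O:8][Se:6]C)=[CH2:4]`: C3-O8 forms and C4-Se6 breaks. The step drawn here, read from left to right, is a [2,3]-sigmatropic rearrangement of an allylic sulfoxide or selenoxide (the Mislow-Evans type).

The reactant holds a chain of five atoms. The methylene carbon C3 is doubly bonded to C5; C5 is singly bonded to the methylene carbon C4; C4 is bonded to the selenium atom Se6; and Se6 is doubly bonded to the oxygen O8 and also carries a methyl group. The two atoms that must bond, C3 and O8, stand at opposite ends of this chain as drawn. C5 also bears a benzene ring of six carbon atoms, with a methoxy group on the ring carbon next to the one attached to C5. Neither the ring nor the methoxy group takes part in the drawn change, and the methyl group stays on selenium. Se6 is drawn as a stereocentre in the reactant and carries no such mark in the product.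

On the product side, C5-C4 rises to a double bond, while C3-C5 and Se6-O8 each drop to a single bond. C3 and C4 exchange roles: C3 is now the carbon bonded to oxygen, and C4 is now the doubly bonded terminal carbon. Selenium ends with two single bonds, one to O8 and one to its methyl group. At the transition state the reacting atoms C3, C5, C4, Se6 and O8 form a ring of five atoms.

What follows is electronic energy at B3LYP-D3(BJ)/def2-SVP in the gas phase wherever nothing else is named, with each barrier counted from the minimum at the reactant end of the path. By bond order is meant the Wiberg bond order in the IAO basis.

On the reactant side of the path, the atoms to watch are C3 and O8, along with C4 and Se6. The point at 1% of the stretch of the path in which the bonds change has an electronic energy at B3LYP-D3(BJ)/def2-SVP in the gas phase of 2.4 kcal/mol above the minimum at the reactant end of the path, with 2.78 Å for C3-O8 (bond order 0.05), 2.08 Å for C4-Se6 (0.75).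

Where does the transition state lie? 50% of the stretch of the path in which the bonds change lies before the transition state. How far have the bond changes come there? Judged by how far the bond changes have come at the transition state, 42% on average (under 40% early, over 60% late), the transition state is central; the per cent of the stretch says where it lies on the way, which is another measure. Along the path the bonds change in one stage.

What height does the saddle point reach? The climb comes out as a barrier of 10.5 kcal/mol above the minimum at the reactant end of the path, in electronic energy at B3LYP-D3(BJ)/def2-SVP in the gas phase, set beside a barrier of 18.4 kcal/mol above the minimum at the reactant end of the path, in electronic energy at ωB97M-V/def2-TZVP//B3LYP-D3(BJ)/def2-SVP in the gas phase.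

Then C3-O8 and C4-Se6 come into view again, on the product side of the saddle point. The point at 76% of the stretch of the path in which the bonds change has an electronic energy at B3LYP-D3(BJ)/def2-SVP in the gas phase of 1.6 kcal/mol above the minimum at the reactant end of the path, with 1.62 Å for C3-O8 (bond order 0.78), 2.66 Å for C4-Se6 (0.17).

From the point at 76% of that stretch the energy has 18.3 kcal/mol yet to fall to the minimum at the product end of the path. The calculation gives a reaction energy of -16.7 kcal/mol between the minima at the two ends of the path, in electronic energy at B3LYP-D3(BJ)/def2-SVP in the gas phase.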